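Look at the two molecules and note what sits on the reacting atoms. In `C=CC[N+:8](=[CH2:4])[O-:7]` the nitrogen N8 carries an allyl chain, the oxygen O7 and the bare methylene end C4. In `[CH2:6]=[C:2](C)CC` the alkene carbon C2 carries a methyl and an ethyl group, while C6 is a bare methylene end. Here is the step as drawn: `C=CC[N+:8](=[CH2:4])[O-:7].CC[C:2](C)=[CH2:6]>>C=CC[N:8]1[CH2:4][C@:2](C)(CC)[CH2:6][O:7]1`. The step drawn here, read from left to right, is a 1,3-dipolar cycloaddition of a nitrone to an alkene.

What has to change? The new bonds are C4-C2 and O7-C6. C4-N8 drops to a single bond, and C2-C6 drops to a single bond. The product holds a five-membered ring.

How high should the climb be? The forecaster judged the nitrone a fairly reactive dipole with no conjugating group on C4. The forecaster reasoned that the methyl and ethyl groups on C2 would give the alkene none of the activation of an ester or cyano group. It expected a barrier ordinary for an unactivated alkene, raised somewhat by the quaternary centre forming at C2.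

And the energy of the whole step? The forecaster reasoned that trading two pi bonds for two sigma bonds would make it exothermic. It expected the new quaternary carbon and the weak nitrogen-oxygen bond to temper that.

Now to the calculation. Before any number, note that unless something else is named, an energy here is an electronic energy at ωB97M-V/def2-TZVP on geometries from B3LYP-D3(BJ)/def2-SVP in the gas phase and a barrier is counted from the separated molecules. For this saddle point you get a 16.6 kcal/mol barrier in electronic energy above the separated molecules at ωB97M-V/def2-TZVP//B3LYP-D3(BJ)/def2-SVP in the gas phase. Concerning the height of the climb, the blind forecast of 16.5 kcal/mol for the barrier in electronic energy above the separated molecules at ωB97M-V/def2-TZVP//B3LYP-D3(BJ)/def2-SVP in the gas phase lies 0.1 kcal/mol under the calculated value and counts as a hit.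

From where do you count? Take the complex as your zero, and the same saddle point stands at a 20.4 kcal/mol barrier in electronic energy above the complex of the two partners at ωB97M-V/def2-TZVP//B3LYP-D3(BJ)/def2-SVP in the gas phase. Counted from the complex of the two partners the barrier in electronic energy at B3LYP-D3(BJ)/def2-SVP in the gas phase is 6.2 kcal/mol higher than counted from the separated molecules. One caution: in a basis of this size each partner borrows the other's basis functions once the two are close, which lowers the complex and the transition state by a few kcal/mol against the separated molecules (basis-set superposition).

Now keep the geometries and ask what the method does to the barrier. Here are the four values side by side: on the geometries optimised at B3LYP-D3(BJ)/def2-SVP, the saddle point's and those of the minima on both sides, the barrier in electronic energy above the separated molecules in the gas phase comes to 11.2 kcal/mol at B3LYP-D3(BJ)/def2-SVP, 10.0 kcal/mol at PBE0-D3(BJ)/def2-SVP, 17.9 kcal/mol at ωB97X-D/def2-TZVP and 16.6 kcal/mol at ωB97M-V/def2-TZVP. Take one neighbouring functional: in electronic energy in the gas phase, the change from B3LYP-D3(BJ)/def2-SVP to PBE0-D3(BJ)/def2-SVP//B3LYP-D3(BJ)/def2-SVP lowers the barrier, counted from the separated molecules, by 1.2 kcal/mol. Then take a range-separated one: in electronic energy in the gas phase, the change from B3LYP-D3(BJ)/def2-SVP to ωB97X-D/def2-TZVP//B3LYP-D3(BJ)/def2-SVP raises the barrier, counted from the separated molecules, by 6.7 kcal/mol.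

Where does the step lead? The path has a reaction energy that comes to -28.0 kcal/mol in electronic energy between the minima at the two ends of the path at ωB97M-V/def2-TZVP//B3LYP-D3(BJ)/def2-SVP in the gas phase. The same path has a reaction energy that comes to -21.5 kcal/mol in electronic energy between the minima at the two ends of the path at B3LYP-D3(BJ)/def2-SVP in the gas phase. The separated sides have a reaction energy that comes to -32.1 kcal/mol in electronic energy between the separate, relaxed molecules of the two sides at ωB97M-V/def2-TZVP//B3LYP-D3(BJ)/def2-SVP in the gas phase. The blind forecast of -26.0 kcal/mol for the reaction energy in electronic energy between the separate, relaxed molecules of the two sides at ωB97M-V/def2-TZVP//B3LYP-D3(BJ)/def2-SVP in the gas phase lies 6.1 kcal/mol over the calculated value.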